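The methoxy member: `CO/[CH:5]=[CH:9]\[CH:1]=[CH2:4].N#C[C:7]#[C:3]C#N>>CO[C@H:5]1[CH:9]=[CH:1][CH2:4][C:7](C#N)=[C:3]1C#N`. The cyano member: `N#C/[CH:5]=[CH:9]\[CH:1]=[CH2:4].N#C[C:7]#[C:3]C#N>>N#C[C@@H:5]1[CH:9]=[CH:1][CH2:4][C:7](C#N)=[C:3]1C#N`.

The two reactions drawn here belong to one class: read from left to right, each is a Diels-Alder reaction with an alkyne as the dienophile.

Both reactions use the same alkyne, with a cyano group on each of its carbons, C7 and C3, and the same four-carbon diene chain, running C4, C1, C9, C5, with a methylene end at C4. Two bonds form in each reaction: C4-C7 and C5-C3. No bond breaks as drawn. Within the chain, C1-C9 rises to a double bond, while C4-C1 and C9-C5 each drop to a single bond. In the alkyne, C7-C3 goes from a triple bond to a double bond. The one change between the two reactions is the group on C5, at the other end of the chain from the methylene. The methoxy member has a methoxy group there, attached through oxygen; the cyano member has a cyano group, attached through carbon. Either way, the group sits directly on a reacting atom, the one that takes on the new bond C5-C3. Each product is a ring of six carbons with two double bonds, C1-C9 and C7-C3, separated on one side by the methylene C4 and on the other by C5. C7 and C3 still carry their cyano groups, and C5 now holds one hydrogen and the changed group.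

Either member's barrier starts from the separated molecules; every barrier below is computed at B3LYP-D3(BJ)/def2-SVP in the gas phase; at 1.0 kcal/mol or less a gap counts as too close to call; one set of geometries, from B3LYP-D3(BJ)/def2-SVP, serves both kinds of energy, and the harmonic frequencies come from there too; the zero-point-corrected energy is the electronic energy plus the zero-point energy of the harmonic vibrations.

In electronic energy, the methoxy member has a barrier of 9.2 kcal/mol and the cyano member one of 17.6 kcal/mol; the methoxy member's is the lower by 8.4 kcal/mol.

In the zero-point-corrected energy the barrier is 10.6 kcal/mol for the methoxy member and 18.6 kcal/mol for the cyano member: the two lie 8.0 kcal/mol apart, and the methoxy member has the lower barrier.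

Between electronic energy and the zero-point-corrected energy the two barriers move by +1.4 kcal/mol (the methoxy member) and +1.0 kcal/mol (the cyano member); taken as the cyano member's barrier less the methoxy member's, the gap is +8.4 kcal/mol in electronic energy and +8.0 kcal/mol in the zero-point-corrected energy, a move of 0.4 kcal/mol.

Across 67 counted pairs of 89 reactions in this class, a gap moves by 0.1 kcal/mol in the median where a barrier moves by 1.1 kcal/mol (sizes alone), and by 0.3 kcal/mol or less in eight pairs of ten; the order that is called in electronic energy, in 44 pairs, stands in the zero-point-corrected energy in 44, is turned round in none and is too close to call in none; the count takes in this pair too.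

With a further pair of the class in view, the gap in electronic energy carries over to the zero-point-corrected energy as it is, within 0.3 kcal/mol in eight cases of ten; a barrier by itself moves by 1.1 kcal/mol in the median, at least twice as far as a gap (0.1 kcal/mol); these numbers leave aside how near the harmonic treatment comes to the truth.

This pair's own move of the gap, 0.4 kcal/mol, lies beyond the 0.3 kcal/mol that covers eight cases of ten; the methoxy member has the lower barrier in electronic energy and in the zero-point-corrected energy alike: the order holds.

How often such an estimate holds was counted on some computed cases of the class; for further cases it may hold less often.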